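In `C1CCC([c:3]2[n:4][n:7][cH:9][n:1][n:10]2)C1.C[C:8]#[CH:2]>>C[C:8]1=[CH:2][C@@H:9]2[N:7]=[N:4][C@@:3]1(C1CCCC1)[N:10]=[N:1]2`, do I only have to make C9-C2 and C3-C8, or does a bond have to break as well?

As drawn, from left to right, this step is a Diels-Alder reaction of an azine with an alkyne.

Take the left side of the arrow. The azine `[cH:9]1[n:7][n:4][c:3](C2CCCC2)[n:10][n:1]1` is a six-membered ring of four nitrogen atoms and two carbon atoms. Its ring runs from C3 through N4, N7, C9, N1 and N10 back to C3. C3 carries a cyclopentyl group and C9 carries a hydrogen. The alkyne `[CH:2]#[C:8]C` has its triple bond between C2 and C8, with a methyl group on C8 and a hydrogen on C2. Two bonds form, C9-C2 and C3-C8, and no bond is gone. The new C9-C2 joins the two carbons that bear hydrogen. The new C3-C8 joins the carbon with the cyclopentyl group to the carbon with the methyl group. The right side is the bicyclic `C[C:8]1=[CH:2][C@H:9]2[N:1]=[N:10][C@:3]1(C1CCCC1)[N:4]=[N:7]2`. C3 and C9 are its bridgeheads, linked by three bridges of two atoms each: C8 and C2, N4 and N7, N10 and N1. C2-C8 drops to a double bond. C9-N1, C9-N7, N10-C3 and N4-C3 each drop to a single bond. N1-N10 and N7-N4 each rise to a double bond.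

The two levels differ in how the energy is computed, not in the structures: the geometries are those of B3LYP-D3(BJ)/def2-SVP; the comparison is of electronic energies in the gas phase; each reaction energy is taken between the separate, relaxed molecules of the two sides.

This step's reaction energy is -39.4 kcal/mol at B3LYP-D3(BJ)/def2-SVP and -33.8 kcal/mol at B3LYP-D3(BJ)/def2-TZVP: the reaction energy shifts by +5.6 kcal/mol.

For this class (182 counted steps), the shift has a median of +5.2 kcal/mol, eight of ten from +4.1 kcal/mol to +6.1 kcal/mol; this step, not one of those counted, lies inside that span.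

For a further step of this class, the class's rule gives that step's reaction energy at B3LYP-D3(BJ)/def2-TZVP as the one at B3LYP-D3(BJ)/def2-SVP plus 5.2 kcal/mol, allowing 1.1 kcal/mol (how far that span reaches from its median); what the margin covers is the shift's spread among the counted steps, not the error of either level.

Applied to this step, the rule turns -39.4 kcal/mol into -34.2 kcal/mol (plus 5.2 kcal/mol), against -33.8 kcal/mol at B3LYP-D3(BJ)/def2-TZVP; the difference, 0.4 kcal/mol, is inside the margin; if the 5.2 kcal/mol is left out, the gap comes to 5.6 kcal/mol.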